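`CC(C)(C)O/[CH:1]=[CH:2]\[CH2:9][O:6][C:5]#[N:3]`

N3-C1 has to form and O6-C9 has to break in the step we have on the board, `CC(C)(C)O/[CH:1]=[CH:2]\[CH2:9][O:6][C:5]#[N:3]>>CC(C)(C)O[C@H:1]([CH:2]=[CH2:9])[N:3]=[C:5]=[O:6]`. As drawn, from left to right, this step is a [3,3]-sigmatropic rearrangement of an allylic cyanate or thiocyanate to an isocyanate or isothiocyanate. Let us read the left-hand side slowly, atom by atom. C1 carries the tert-butoxy group and is joined by a double bond to C2. C2 is bonded to the methylene carbon C9, C9 is bonded to O6, O6 to C5, and C5 is tied to N3 by a triple bond. So the chain runs from C1 through C2, C9, O6 and C5 out to N3, and the two ends of that chain, C1 and N3, are the atoms of the new bond. At the transition state the reacting atoms form a ring of six atoms.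

Now the right-hand side. C1 still carries the tert-butoxy group, now bears N3 as well, and is drawn as a stereocentre. C2-C1 drops to a single bond, and C9-C2 rises to a double bond. On that side C9 is a methylene end, held to C2 alone. C5-O6 rises to a double bond too, and O6 is left on C5 alone, at the end of the isocyanate group. N3-C5 is drawn double there, where the left-hand side has it triple.

We want heights and distances along the path, so we fix our terms. Let us read every energy as electronic energy at B3LYP-D3(BJ)/def2-SVP in the gas phase unless the sentence names something else, and every barrier as measured from the minimum at the reactant end of the path. By bond order is meant the Wiberg bond order in the IAO basis.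

We put our finger on N3-C1 and O6-C9: once 2% of the stretch of the path in which the bonds change lies behind, the electronic energy at B3LYP-D3(BJ)/def2-SVP in the gas phase has come to 5.0 kcal/mol above the minimum at the reactant end of the path; N3-C1 measures 2.98 Å (bond order 0.01), O6-C9 measures 1.60 Å (0.72).

Where does the transition state lie? The transition state lies at 24% of the stretch of the path in which the bonds change.

How high is it? The calculation finds a barrier above the minimum at the reactant end of the path, in electronic energy at B3LYP-D3(BJ)/def2-SVP in the gas phase that comes to 9.4 kcal/mol. Beside it stands a barrier above the minimum at the reactant end of the path, in electronic energy at ωB97M-V/def2-TZVP//B3LYP-D3(BJ)/def2-SVP in the gas phase that comes to 12.9 kcal/mol.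

How much of their change have N3-C1 and O6-C9 made at the transition state? Early or late is judged here by the bond orders: on average the two forming and breaking bonds have come 33% of their way at the transition state (early under 40%, late over 60%), which makes it early; the place on the way, in per cent of the stretch, is a second measure.

Do N3-C1 and O6-C9 change together, or one after the other? Along the path N3-C1 lags behind O6-C9. O6-C9 has made half of its change by 20% of the stretch of the path in which the bonds change, and N3-C1 has made half of its change by 74% of that stretch. Along the path the bonds change in one stage.

We return to N3-C1 and O6-C9: once 76% of the stretch of the path in which the bonds change lies behind, the electronic energy at B3LYP-D3(BJ)/def2-SVP in the gas phase has come to 1.5 kcal/mol below the minimum at the reactant end of the path; N3-C1 measures 1.94 Å (bond order 0.49), O6-C9 measures 2.73 Å (0.03).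

The point at 76% of that stretch is not the path's end: its energy stands 22.9 kcal/mol above the minimum at the product end of the path. The step has a -24.4 kcal/mol reaction energy between the minima at the two ends of the path, in electronic energy at B3LYP-D3(BJ)/def2-SVP in the gas phase.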